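At the reactant end of the path, before any bond has started to change, the two molecules are still separate, as the left-hand side of the reaction has them: `CO[c:5]1[cH:4][cH:6]oc(=O)[cH:2]1.CO[C:9]#[C:8]C>>CO[C:5]1=[CH:4][C@H:6]2OC(=O)[C@@H:2]1[C:9](OC)=[C:8]2C`. The cyclic reactant, `CO[c:5]1[cH:4][cH:6]oc(=O)[cH:2]1`, is a six-membered lactone whose ring holds one oxygen atom and five carbon atoms, among them the unlabelled carbonyl carbon. Going round from that carbonyl carbon, the ring passes through C2, which carries a hydrogen; C5, which carries a methoxy group; C4, which carries a hydrogen; and C6, which carries a hydrogen and is bonded to the ring oxygen. The other reactant, `C[C:8]#[C:9]OC`, is an alkyne with two different ends: C9 carries a methoxy group and C8 a methyl group, and C9-C8 is the triple bond. The step drawn here, read from left to right, is a Diels-Alder reaction of a 2-pyrone with an alkyne.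

Two bonds form between the reactants, and no bond is drawn as breaking. C2-C9 forms between the ring carbon next to the carbonyl carbon and the alkyne carbon that carries the methoxy group. C6-C8 forms between the ring carbon bonded to the ring oxygen and the alkyne carbon that carries the methyl group. In a Kekulé drawing of the lactone, the diene runs over C2, C5, C4 and C6, with its double bonds at C2-C5 and C4-C6. C2-C5 drops to a single bond, and C4-C6 drops to a single bond. C5-C4, the single bond between them, rises to a double bond. C9-C8 goes from a triple bond to a double bond.

The product, `CO[C:5]1=[CH:4][C@H:6]2OC(=O)[C@@H:2]1[C:9](OC)=[C:8]2C`, is a bridged molecule with C2 and C6 as its bridgeheads, each still carrying its hydrogen and each drawn with a defined configuration. Three bridges join them: one through C5 and C4, one through C9 and C8, and one through the carbonyl carbon and the ring oxygen, which keeps the lactone unit in place. C2, C5, C4, C6, C8 and C9 make up a six-membered carbon ring. The methoxy groups stay on C5 and C9, and the methyl group stays on C8.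

Counted from the complex of the two partners, the energies are electronic, at B3LYP-D3(BJ)/def2-SVP in the gas phase; how far a bond has come is measured by the share made of its change in Wiberg bond order from end to end of the path. 31.3 kcal/mol up to the saddle point, -26.5 kcal/mol from end to end of the path. At the saddle point C2-C9 measures 2.41 Å (bond order 0.24) and C6-C8 measures 2.07 Å (bond order 0.42). At the saddle point the two forming bonds have come 34% of their way on the mean; its class, 375 steps computed alike, has a median of 33%, with eight of ten from 31% to 34%: this step lies at the upper edge of that span, within a point of its end. Cut in two at their median reaction energy, -32.2 kcal/mol, these steps part so: the more downhill half has its saddle points at a median of 32%, the other half at 34%: in this class the bonds have come less far at the saddle points of the more downhill steps; this step is of the less downhill half. Three classes, computed alike and ordered by their median reaction energies, each with that median and, behind it, the median of how far the bonds have come at its saddle points: 92 steps of the kind a hydroboration of an alkyne by a free monomeric borane, boron and hydrogen adding to one side over four centres: -48.9 kcal/mol, 28%; this step's own class, 375 steps: -32.2 kcal/mol, 33%; 98 steps of the kind a loss of carbon dioxide from a 1,3,4-oxadiazol-2(3H)-one to a nitrile imine: +38.4 kcal/mol, 69%. Within 2 points of the median of this step's class: there lie eight of ten or more of its steps, and so much a next step of the class has to allow for; less far the more downhill that next step is.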